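`CN1[CH2:9][C:6](c2ccccc2)=[C:8](C)[CH2:3]1`

A: Read the ring first. A methyl group sits on the nitrogen, and that nitrogen links C3 to C9. C9 is joined to C6, which carries a phenyl group. C3 is joined to C8, which carries a methyl group. C6 and C8 share the ring double bond. The hydrogens that leave are H3 on C3 and H9 on C9.

B: Draw the step for me.

A: As drawn: `CN1[CH2:9][C:6](c2ccccc2)=[C:8](C)[CH2:3]1>>Cn1[cH:9][c:6](-c2ccccc2)[c:8](C)[cH:3]1.[H][H]`. As drawn, from left to right, this step is a loss of dihydrogen from a five-membered ring (a 1,4-elimination across the ring).

B: Which bonds change in the drawing?

A: C3-H3 and H9-C9 break and H9-H3 forms. C9-C6 and C8-C3 gain double-bond character, while C6-C8 drops to a single bond.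

B: What would one expect from the structures alone?

A: The forecaster reasoned that H3 and H9 would have to come within bonding distance with both carbon-hydrogen bonds stretched. It expected the new bond to be weak at that geometry. The forecaster argued that the nitrogen lone pair and the groups on C6 and C8 would ease the climb somewhat, but it expected the step to stay difficult.

B: And the two breaking bonds?

A: The forecaster thought the phenyl group on C6 and the methyl group on C8 would make only a small difference between them, so C3-H3 and H9-C9 should lengthen in step.

B: Where should the transition state sit, and what shape should the path take?

A: The forecaster judged the step roughly thermoneutral in electronic energy, so the transition state should sit near the middle of the path. A single cyclic shift of electrons with no intermediate should give one smooth stage.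

B: Give me the terms of the calculation.

A: The level is B3LYP-D3(BJ)/def2-SVP in the gas phase and the energies are given in electronic energy, unless something else is named; a barrier is counted from the minimum at the reactant end of the path. The bond orders are of Wiberg's kind, in the IAO basis.

B: Where do H3, H9, C3 and C9 stand on the climb?

A: At 27% of the stretch of the path in which the bonds change the electronic energy at B3LYP-D3(BJ)/def2-SVP in the gas phase is 42.9 kcal/mol above the minimum at the reactant end of the path, with H9-H3 at 1.28 Å (bond order 0.24), H9-C9 at 1.40 Å (0.63), C3-H3 at 1.42 Å (0.62).

B: Where does the transition state lie?

A: The transition state lies at 36% of the stretch of the path in which the bonds change. The blind forecast that the transition state would be central holds: judged by how far the bond changes have come at the transition state, 46% on average (under 40% early, over 60% late), the transition state is central; the per cent of the stretch says where it lies on the way, which is another measure.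

B: Do the bonds to H3 and H9 change together or one after the other?

A: The blind forecast that the two bonds would change together along the path holds: along the path C3-H3 and H9-C9 change together. Along the path C3-H3 and H9-H3 change together.

B: How high is the saddle point?

A: The calculation gives a barrier in electronic energy above the minimum at the reactant end of the path at ωB97M-V/def2-TZVP//B3LYP-D3(BJ)/def2-SVP in the gas phase that comes to 48.3 kcal/mol. Beside it stands a barrier in electronic energy above the minimum at the reactant end of the path at B3LYP-D3(BJ)/def2-SVP in the gas phase that comes to 45.9 kcal/mol. The blind forecast of 40.0 kcal/mol for the barrier in electronic energy above the minimum at the reactant end of the path at B3LYP-D3(BJ)/def2-SVP in the gas phase lies 5.9 kcal/mol under the calculated value.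

B: And the shape of the path?

A: The blind forecast that the path would run in one stage holds: the path runs in one stage.

B: What of H9-H3, H9-C9 and C3-H3 further along the stretch?

A: The three bonds again: at 77% of the stretch of the path in which the bonds change the electronic energy at B3LYP-D3(BJ)/def2-SVP in the gas phase is 25.7 kcal/mol above the minimum at the reactant end of the path, with H9-H3 at 0.78 Å (bond order 0.87), H9-C9 at 1.94 Å (0.09), C3-H3 at 1.95 Å (0.09). At 77% of that stretch the path is not yet at its end: the energy there lies 21.4 kcal/mol above the minimum at the product end of the path. The step has a reaction energy of 4.3 kcal/mol in electronic energy between the minima at the two ends of the path at B3LYP-D3(BJ)/def2-SVP in the gas phase. At this level the step is more uphill than the forecaster's guess of roughly thermoneutral.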